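For the step `C[C:3]#[C:2]C.c1ccc2c(c1)O[BH:4]O2>>C/[C:3](=[CH:2]\C)[B:4]1Oc2ccccc2O1`, how high is the barrier, and what does the transition state look like?

The forecaster saw the structures, the bonds that change, the level and the medium, and it saw no number of the calculation. The step drawn here, read from left to right, is a hydroboration of an alkyne by a free monomeric borane, boron and hydrogen adding to one side over four centres. Partner A is `C[C:3]#[C:2]C`, which bears C2 and C3, and partner B is `[BH:4]1Oc2ccccc2O1`, which bears B4 and H4. In partner A, C2 and C3 share a triple bond, and each carries one methyl group. In partner B, B4 carries H4 and two oxygen atoms, and these stand in a five-membered ring fused to a benzene ring. From the drawing, C3-B4 and C2-H4 form and B4-H4 breaks.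

The forecaster reasoned that the two oxygen atoms on B4 would donate lone-pair density into the empty boron orbital. It thought that this donation would weaken the Lewis acidity of boron. The forecaster concluded that an oxygen-substituted borane should be sluggish in a thermal four-centre addition. It expected the two methyl groups to help the boron-carbon contact a little, but it judged that this help would leave the step far from facile. The forecaster expected a barrier well above that of an alkyl borane. It assumed that the deactivated boron would need more bond reorganisation before the system could commit. The forecaster concluded that the transition state should be central. It expected B4-H4 to be stretched at that point and still unbroken. The forecaster expected C2-H4 to be still long.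

The optimised saddle point has a single imaginary frequency of 594i cm-1, and the path has a single stage. C2-H4 makes up 85% of the stretching of the three forming and breaking bonds in the imaginary mode.

Now the height of the climb. The level is ωB97M-V/def2-TZVP//B3LYP-D3(BJ)/def2-SVP in the gas phase and the energies are given in electronic energy with zero-point energy, unless something else is named; a barrier is counted from the complex of the two partners. Keeping the structures of the saddle point and of the minima on both sides as B3LYP-D3(BJ)/def2-SVP gave them, the barrier in electronic energy with zero-point energy above the complex of the two partners in the gas phase is 31.9 kcal/mol at B3LYP-D3(BJ)/def2-SVP, 34.3 kcal/mol at B3LYP/6-31G(d), 34.5 kcal/mol at B3LYP-D3(BJ)/6-31G(d), 27.5 kcal/mol at PBE0-D3(BJ)/def2-TZVP and 32.9 kcal/mol at ωB97M-V/def2-TZVP. The blind forecast of 25.0 kcal/mol for the barrier in electronic energy with zero-point energy above the complex of the two partners at ωB97M-V/def2-TZVP//B3LYP-D3(BJ)/def2-SVP in the gas phase came out 7.9 kcal/mol too low. The whole step comes with a -36.5 kcal/mol reaction energy in electronic energy with zero-point energy between the minima at the two ends of the path at ωB97M-V/def2-TZVP//B3LYP-D3(BJ)/def2-SVP in the gas phase. Two continuum media come next. Going from the gas phase to the SMD (solvation model based on density) continuum model of toluene at B3LYP-D3(BJ)/def2-SVP, in electronic energy, lowers the barrier, counted from the complex of the two partners, by 2.4 kcal/mol. Going from the gas phase to the SMD (solvation model based on density) continuum model of acetonitrile at B3LYP-D3(BJ)/def2-SVP, in electronic energy, lowers the barrier, counted from the complex of the two partners, by 4.1 kcal/mol.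

The frontier orbitals of the partners pair up in two ways. The gap from the HOMO of partner B to the LUMO of partner A at B3LYP-D3(BJ)/def2-SVP, 8.2 eV, is larger than the gap from the HOMO of partner A to the LUMO of partner B at B3LYP-D3(BJ)/def2-SVP, 6.1 eV. For what moves between the partners, bond orders are Wiberg bond orders in the IAO basis and charges are IAO charges, at B3LYP-D3(BJ)/def2-SVP. Partner A has given up 0.28 e of charge at the transition state, and partner B has taken up 0.28 e of charge at the transition state. On C2 the path starts with a charge of -0.06 e on C2 at the reactant end of the path and reaches a charge of 0.11 e on C2 at the transition state.

Now the bond that breaks. It has B4-H4 at 1.19 Å at the reactant end of the path and B4-H4 at 1.27 Å at the transition state. The forecast of 1.35 Å for B4-H4 came out 0.08 Å too long, which counts as a hit. The new bond to hydrogen stands with C2-H4 at 1.65 Å and ends with C2-H4 at 1.10 Å at the product end of the path. The blind forecast of 1.55 Å for C2-H4 at the transition state came out 0.10 Å too short, which counts as a hit. The new bond to boron has C3-B4 at 1.68 Å and C3-B4 at 1.54 Å at the product end of the path.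

The remaining question is how far each bond has come. The bond order of C2-H4 at the transition state, 0.20, is smaller than that of C3-B4, 0.61, and the bond to be broken stands at a bond order of 0.64 for B4-H4 at the transition state. The carbon-carbon bond shows a bond order of 2.08 for C3-C2. In terms of progress, C3-B4 stands at 58% of its change in bond order, C2-H4 stands at 21% of its change in bond order, and B4-H4 stands at 33% of its change in bond order. The three forming and breaking bonds have made 38% of their change in bond order on average, with a synchronicity of 0.72 at the transition state. The blind forecast that the transition state would be central does not hold: the saddle point is early.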